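`[H]/N=[C:3](/C[O:8][CH:7]=O)[N:5]=C`

C7-N5 and C3-O8 have to form, C7-O8 and C3-N5 have to break: `[H]/N=[C:3](/C[O:8][CH:7]=O)[N:5]=C>>[H]/N=[C:3]1/C[O:8]1.C=[N:5][CH:7]=O`. The steps of one class all share one pattern of changing bonds between the same elements; in this step a carbon-nitrogen bond forms, a carbon-oxygen bond forms, a carbon-nitrogen bond breaks and a carbon-oxygen bond breaks; the members are steps that start from one molecule, taken from two public data sets and computed anew. For the class it counts which bonds change and which of them share an atom, nothing else in the molecule; no member has more than 10 non-hydrogen atoms. The starting molecule is an open chain with eight non-hydrogen atoms and no ring. Its branch point is C3, a carbon with three neighbours: a doubly bonded nitrogen that carries one hydrogen, a methylene carbon, and N5. That methylene carbon leads on to O8, the single-bonded oxygen of a formate ester. C7 is the carbonyl carbon of the ester, and besides O8 it bears one hydrogen and a doubly bonded oxygen. N5 is an imine nitrogen, joined by a single bond to C3 and by a double bond to a methylene end. At the saddle point C3, N5, C7 and O8 make up a ring of four atoms. The step splits the eight non-hydrogen atoms into two molecules of four each. One is a three-membered ring of C3, the methylene carbon and O8, with the doubly bonded nitrogen outside the ring on C3. The other is an open chain, a formyl group on N5, which bears its methylene end by the double bond.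

Both barriers are electronic energies in the gas phase, counted from the minimum at the reactant end of the path, on geometries from B3LYP-D3(BJ)/def2-SVP. At B3LYP/def2-SVP this step's barrier is 76.7 kcal/mol, at B3LYP-D3(BJ)/def2-SVP 76.2 kcal/mol: a move by -0.5 kcal/mol. The 107 steps of its class computed alike show -0.2 kcal/mol in the median for that change, eight of ten between -0.8 kcal/mol and +0.3 kcal/mol: this step lies inside that span. In the median the class hardly moves, by -0.2 kcal/mol: what matters is the allowance; what carries over to a next step computed alike is the barrier at B3LYP/def2-SVP plus the class's median, with an allowance of 0.6 kcal/mol, as an estimate of the barrier at B3LYP-D3(BJ)/def2-SVP: in the class itself that held for eight of ten or more of the steps. This step's own barriers, 76.7 kcal/mol at B3LYP/def2-SVP and 76.2 kcal/mol at B3LYP-D3(BJ)/def2-SVP, differ by 0.5 kcal/mol; adding the median gives 76.5 kcal/mol and leaves 0.3 kcal/mol: within the allowance. This step belongs to the 107 steps counted.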